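Which bonds change in the step `C[C:1]1=[CH:6][CH2:7][S:4](=O)(=O)[CH2:3][CH:2]=[C:5]1CC#N>>C/[C:1]([CH:6]=[CH2:7])=[C:5](\CC#N)[CH:2]=[CH2:3].O=[S:4]=O`, and what barrier does the calculation give for it? The reactant is a seven-membered ring in which S4 bears two oxygen atoms and is bonded to two methylene carbons, C3 and C7. Next to these stand C2 and C6, each with one hydrogen and each double-bonded to a ring carbon, C2 to C5 and C6 to C1. C1 carries a methyl group, C5 carries a cyanomethyl group, and a single bond joins C1 to C5.

As drawn, from left to right, this step is a cheletropic loss of sulfur dioxide from a 2,7-dihydrothiepine 1,1-dioxide to a hexa-1,3,5-triene whose middle double bond is cis along the chain. In the triene that forms, the chain runs cis through the middle double bond, so the two other groups on that bond, one of them a methyl group, stand cis to each other; whether the bond is labelled E or Z depends only on the priority ranks of its groups.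

C7-S4 and C3-S4 break, and S4 departs with its two oxygen atoms as `O=S=O`. C7-C6 and C2-C3 each rise to a double bond, and C1-C5 rises to a double bond as well. C6-C1 and C5-C2 drop to single bonds. In the open chain `[CH2:7]=[CH:6]/[C:1](C)=[C:5](\[CH:2]=[CH2:3])CC#N`, C1 now bears the methyl group and the vinyl group of C6 and C7, and C5 bears the cyanomethyl group and the vinyl group of C2 and C3.

Electronic energies in the gas phase, barriers from the reactant at its lowest located minimum; both levels on geometries from B3LYP-D3(BJ)/def2-SVP. The barrier of this step: 23.0 kcal/mol at B3LYP-D3(BJ)/def2-SVP; 40.2 kcal/mol at ωB97M-V/def2-TZVP; the move, +17.2 kcal/mol. Its class, 137 steps computed alike, has a median of +16.9 kcal/mol for that change, with eight of ten from +16.2 kcal/mol to +17.3 kcal/mol: this step lies inside that span. The barrier at ωB97M-V/def2-TZVP of a next step computed alike is estimated by its barrier at B3LYP-D3(BJ)/def2-SVP with the class's median added, give or take 0.7 kcal/mol: eight of ten or more of the steps counted came within the allowance. Taken as it is, this step's barrier at B3LYP-D3(BJ)/def2-SVP misses the one at ωB97M-V/def2-TZVP by 17.2 kcal/mol; with the median added it reads 39.9 kcal/mol and misses by 0.3 kcal/mol: within the allowance. This step is one of the 137 steps counted.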